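One bond has to form and one has to break in `CC(C)(C)[C:9](=[O:7])[Si:6](C)(C)C>>CC(C)(C)[C:9][O:7][Si:6](C)(C)C`. Si6-O7 forms. Si6-C9 breaks. As drawn, from left to right, this step is a 1,2-shift of silicon from carbon to oxygen in an acylsilane. The reactant `CC(C)(C)[C:9](=[O:7])[Si:6](C)(C)C` and the product `CC(C)(C)[C:9][O:7][Si:6](C)(C)C` are isomers: each is one neutral molecule drawn with no formal charge, the same atoms appear on both sides, and no second molecule takes part. Neither structure contains a ring. In the reactant, C9 is a carbonyl carbon with three neighbours: O7, held by a double bond; Si6; and the quaternary carbon of a tert-butyl group. O7 is a terminal oxygen, bonded to C9 alone. Si6 has four carbon neighbours, namely C9 and the three methyl groups of a trimethylsilyl group. No hydrogen stands on C9, and every hydrogen of the molecule belongs to a methyl group. The tert-butyl group stays on C9 throughout, and its bond to C9 is absent from the bonds that change. The three methyl groups likewise stay on Si6. The silicon thus exchanges one neighbour, C9, for another, O7, while C9-O7 drops to a single bond in the same step. New in the product is the bond from O7 to Si6: O7 now bridges C9 and Si6, and Si6 bears O7 and its three methyl groups. C9 now bears two single bonds, one to O7 and one to the tert-butyl group, and is drawn as a divalent carbon. On geometries from B3LYP-D3(BJ)/def2-SVP throughout: electronic energies in the gas phase, with barriers from the reactant at its lowest located minimum. At B3LYP-D3(BJ)/def2-SVP this step's barrier is 36.6 kcal/mol, at ωB97M-V/def2-TZVP 29.2 kcal/mol: a move by -7.4 kcal/mol. Of its class 43 steps are computed alike: for them that move has a median of -7.1 kcal/mol, and eight of ten lie between -7.8 kcal/mol and -6.7 kcal/mol: this step lies inside that span. Add the class's median to a barrier at B3LYP-D3(BJ)/def2-SVP: in eight of ten or more of these steps the sum lay within 0.7 kcal/mol of the barrier at ωB97M-V/def2-TZVP; on a next step of the class allow for as much. For this step too the sum came within the allowance: 29.5 kcal/mol, 0.3 kcal/mol from its barrier at ωB97M-V/def2-TZVP; taken as it is, the barrier at B3LYP-D3(BJ)/def2-SVP misses that at ωB97M-V/def2-TZVP by 7.4 kcal/mol; this step is one of the 43 steps counted.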